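What do the two reactants share? In `[H]/N=[C:3](\[CH:7]=C)[CH2:6][C:8](=O)N=C` and in `[H]/N=C\[C:8](=O)[CH2:6]/[C:3](=N/[H])[CH:7]=C` the methylene carbon C6 sits between the imine carbon C3 and the carbonyl carbon C8, and C3 also bears the vinyl carbon C7. The reaction of the methylideneamino member is `[H]/N=[C:3](\[CH:7]=C)[CH2:6][C:8](=O)N=C>>N=[C:3]=[CH2:6].C=N[C:8](=O)[CH:7]=C`. Between reactant and products, C8-C7 forms, C6-C8 breaks and C3-C7 breaks. The four reacting carbons make a ring of four atoms at the saddle point.

What is changed? Only the group on C8, an atom that takes part in one forming bond and one breaking bond. In the methylideneamino member C8 is bonded to the nitrogen of that group. In the iminomethyl (cis) member C8 is bonded to the carbon of an imine unit.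

What would one expect from the drawings alone? The forecaster pictured C8 at the saddle point as an acylium-like centre. It reasoned that a nitrogen lone pair next to C8 could spread the cationic character over nitrogen and oxygen. The forecaster thought the imine carbon of the other member would offer no such relief. It therefore expected the methylideneamino member to have the lower barrier.

How are the energies counted? For what comes next, the level is B3LYP-D3/TZVP in the gas phase and the energies are given in electronic energy, unless something else is named; a barrier is counted from the reactant as the data set optimised it on its own. The energies are the RGD1 data set's own, at B3LYP-D3/TZVP; the set assigned each saddle point to its reaction with a trained classifier and reports no path followed from any of them at a DFT level; bond orders and charges are ours, at B3LYP-D3(BJ)/def2-SVP on the data set's geometries.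

What does the change do to the barrier? The calculation gives this result: the barrier in electronic energy at B3LYP-D3/TZVP in the gas phase (above the reactant as the data set optimised it on its own) of the iminomethyl (cis) member and that of the methylideneamino member lie 0.8 kcal/mol apart, which counts as about the same. On the two barriers, the blind forecast that the methylideneamino member would have the lower barrier does not hold: the barrier in electronic energy at B3LYP-D3/TZVP in the gas phase (above the reactant as the data set optimised it on its own) for the methylideneamino member, 82.5 kcal/mol, and that for the iminomethyl (cis) member, 81.7 kcal/mol, are about the same.

What sits on C8 at each saddle point? Throughout, by bond order is meant the Wiberg bond order in the IAO basis, by charge the IAO charge, at B3LYP-D3(BJ)/def2-SVP on the data set's geometries. The calculation finds that the charge on C8 at the transition state of the methylideneamino member, 0.39 e, is more positive than that at the transition state of the iminomethyl (cis) member, 0.28 e. Around the ring, the methylideneamino member shows a charge of -0.32 e on C6 at the transition state of the methylideneamino member and a charge of 0.35 e on C3. The iminomethyl (cis) member shows a charge of -0.34 e on C6 at the transition state of the iminomethyl (cis) member and a charge of 0.33 e on C3.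

How far have the bonds at C8 come? For the two bonds at C8, at the transition state of the methylideneamino member, C6-C8 is less advanced than C8-C7, and C8-C7 is further along than C6-C8 at the transition state of the iminomethyl (cis) member. For the two breaking bonds, C3-C7 is further along than C6-C8 at the transition state of the methylideneamino member, and at the transition state of the iminomethyl (cis) member, C3-C7 is further along than C6-C8.

How evenly do the bonds change? The calculation gives a synchronicity of 0.62 at the transition state of the methylideneamino member and a synchronicity of 0.67 at the transition state of the iminomethyl (cis) member. Over the whole ring, the two members are about the same in the mean share of their change in bond order that the three forming and breaking bonds have made and the charge on C7, all at the transition state, and the transition state is central in both members.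

What do the products cost? The products are `C=C=N` in both members, with `C=CC(=O)N=C` in one and `[H]/N=C\C(=O)C=C` in the other, and the calculation finds that the reaction energy in electronic energy at B3LYP-D3/TZVP in the gas phase (between the molecules of the two sides, each as the data set optimised it on its own) for the methylideneamino member, 27.6 kcal/mol, and that for the iminomethyl (cis) member, 28.6 kcal/mol, are about the same.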